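Question: how far have the two new bonds of this step come at the transition state, and how high is the barrier to get there?

The step as drawn is `CS(=O)(=O)[N:8]=[N+:6]=[N-:9].FC(F)[C:7]#[CH:5]>>CS(=O)(=O)[n:8]1[n:6][n:9][c:7](C(F)F)[cH:5]1`. The step drawn here, read from left to right, is a 1,3-dipolar cycloaddition of an azide to an alkyne. Partner A is `CS(=O)(=O)[N:8]=[N+:6]=[N-:9]`, which bears N6, N8 and N9, and partner B is `[CH:5]#[C:7]C(F)F`, which bears C5 and C7.

Reading the structures, N8 bears the methanesulfonyl group, N6 stands in the middle of the nitrogen chain and N9 is its free end. C5 carries a hydrogen, and C7 carries the difluoromethyl group. Two bonds form, N8-C5 and N9-C7, and no bond breaks as drawn. The product `CS(=O)(=O)[n:8]1[cH:5][c:7](C(F)F)[n:9][n:6]1` has a five-membered ring of three nitrogens and two carbons. The substituted N8 meets the hydrogen-bearing C5, and the free end N9 meets C7 with its difluoromethyl group. Both partners thus carry different substituents at their two reacting ends. Do the two new bonds grow at one pace, or does one run ahead of the other? And what does it cost to bend each partner into shape?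

In what follows, by bond order is meant the Wiberg bond order in the IAO basis, by charge the IAO charge, at B3LYP-D3(BJ)/def2-SVP.

The saddle point has a single imaginary frequency of 425i cm-1. Its two forming bonds show N8-C5 at 2.15 Å and N9-C7 at 2.19 Å at the transition state. The path ends with N8-C5 at 1.36 Å at the product end of the path and N9-C7 at 1.37 Å. How far has each bond come at the saddle point? N8-C5 has covered 23% of the way to its product bond order at the transition state, and N9-C7 has covered 22% of the way to its product bond order. N8-C5 and N9-C7 are about equally far along at the transition state, with a synchronicity of 0.98 at the transition state. Where does the saddle point lie between the two ends? The transition state is early. Is there an intermediate stage on the way? Along the path the bonds change in one stage, and along the path N8-C5 and N9-C7 change together. What of the multiple bonds in the two partners? The optimised structure has a C5-C7 bond order of 2.53 at the transition state and an N6-N9 bond order of 2.19.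

How high is the climb? As a convention, unless the sentence names something else, read every energy as electronic energy at ωB97M-V/def2-TZVP on geometries from B3LYP-D3(BJ)/def2-SVP in the gas phase and every barrier as measured from the separated molecules. The calculation gives a barrier that comes to 18.3 kcal/mol in electronic energy above the separated molecules at ωB97M-V/def2-TZVP//B3LYP-D3(BJ)/def2-SVP in the gas phase. What does the bending cost? The electronic distortion energy of partner A at B3LYP-D3(BJ)/def2-SVP in the gas phase, 21.4 kcal/mol, is larger than that of partner B, 7.1 kcal/mol. The 21.4 kcal/mol of electronic energy to distort partner A, the 7.1 kcal/mol of electronic energy to distort partner B and the electronic interaction energy of -16.0 kcal/mol between them add up to the barrier of 12.5 kcal/mol in electronic energy above the separated molecules at B3LYP-D3(BJ)/def2-SVP in the gas phase.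

Where does the step end? The step ends with a -69.7 kcal/mol reaction energy in electronic energy between the separate, relaxed molecules of the two sides at ωB97M-V/def2-TZVP//B3LYP-D3(BJ)/def2-SVP in the gas phase.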